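How high is the barrier for the step `CO/[CH:5]=[CH:7]/[CH:6]=[CH:1]/CCC[CH:2]=[CH2:3]>>CO[C@@H:5]1[CH2:3][C@@H:2]2CCC[C@@H:1]2[CH:6]=[CH:7]1`, and what does its transition state look like?

The forecaster thought at first sight that the methoxy group on C5 would enrich the diene.

The step drawn here, read from left to right, is an intramolecular Diels-Alder reaction.

Before the forecast goes on, let us read the drawing slowly, atom by atom. On the left stands one open chain. C5 bears the methoxy group and is double-bonded to C7. C7 is joined by a single bond to C6, and C6 is double-bonded to C1. Each of these four carbons carries one hydrogen. From C1 a tether of three methylene carbons runs to C2, and C2 is double-bonded to the methylene end C3. No atom leaves and no atom arrives, so the product holds the same atoms as the reactant. Two bonds form, C1-C2 and C5-C3. C1-C6, C7-C5 and C2-C3 each drop to a single bond, and C6-C7 rises to a double bond. The drawn product has a five-membered ring fused to a six-membered ring. Notice what a drawing can and cannot tell you: it tells you which atoms meet, and it leaves open how high the climb is and how long the contacts are at the top. Those are the questions of the forecast.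

The forecaster reasoned that the alkene would be a plain terminal one with no activating group. It concluded that the match of donor and acceptor would be weak. The forecaster inferred its figure for the barrier from that weak match.

The forecaster turned next to the two contacts. It argued that the tether would pull C1 and C2 together. It expected C1-C2 to be the shorter and more advanced contact at the transition state. The forecaster reasoned that the methoxy group would polarise the diene, and that bonding at C5 would lag. It concluded that C5-C3 would be the longer contact.

The forecaster also asked how far along the path the transition state would lie. It pictured both forming bonds as still long beside finished single bonds. It thought that the diene would not yet have shifted its double bonds completely. The forecaster concluded that the transition state would be central.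

Now to the calculation, item by item, and we begin with the height of the climb that you asked about. Here the level is ωB97M-V/def2-TZVP//B3LYP-D3(BJ)/def2-SVP in the gas phase, energies are told in electronic energy and a barrier is measured from the reactant at its lowest located minimum, save where something else is named. The calculation finds a barrier that comes to 28.4 kcal/mol in electronic energy above the reactant at its lowest located minimum at ωB97M-V/def2-TZVP//B3LYP-D3(BJ)/def2-SVP in the gas phase. The blind forecast of 27.0 kcal/mol for the barrier in electronic energy above the reactant at its lowest located minimum at ωB97M-V/def2-TZVP//B3LYP-D3(BJ)/def2-SVP in the gas phase was 1.4 kcal/mol too low, which counts as a hit. The step as a whole carries a -33.3 kcal/mol reaction energy in electronic energy between the reactant and the product, each at its lowest located minimum at ωB97M-V/def2-TZVP//B3LYP-D3(BJ)/def2-SVP in the gas phase.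

Your second question concerns the geometry at the top of the climb, where the ring fusion is cis. Take the tethered contact. The optimised structure has a C1-C2 distance of 2.22 Å at the transition state. The forecast of 2.15 Å for C1-C2 was 0.07 Å too short, which counts as a hit. At the methoxy-bearing carbon the computed structure has a C5-C3 distance of 2.18 Å. The forecast of 2.35 Å for C5-C3 was 0.17 Å too long. Side by side, C5-C3 at the transition state, 2.18 Å, is shorter than C1-C2, 2.22 Å. The step finishes with a C1-C2 distance of 1.55 Å at the product end of the path and a C5-C3 distance of 1.53 Å.

One further measure helps us place the structure on its path. By bond order is meant the Wiberg bond order in the IAO basis, by charge the IAO charge, at B3LYP-D3(BJ)/def2-SVP. The two new bonds carry C1-C2 with a bond order of 0.37 at the transition state and C5-C3 with a bond order of 0.39. Along the old diene chain the calculation has C6-C7 with a bond order of 1.42, C1-C6 with a bond order of 1.45 and C7-C5 with a bond order of 1.37. The alkene carries C2-C3 with a bond order of 1.48. C1-C2 has covered 38% of the way to its product bond order, and C5-C3 has covered 39% of the way to its product bond order. On average the two forming bonds stand at 38% of their change in bond order. At the transition state, C5-C3 and C1-C2 are about equally far along. Along the path C5-C3 and C1-C2 change together, and along the path the bonds change in one stage. On the place of the saddle point along the path, the blind forecast that the transition state would be central does not hold: the transition state is early.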